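The bonds that have to be broken in `C[N:6]1[C:1](=[O:4])[C:5](=O)[CH:2]=[C:3]1c1ccccc1Cl>>C/[N:6]=[C:3](\c1ccccc1Cl)[CH:2]=[C:5]=O.[C-:1]#[O+:4]` are N6-C1 and C1-C5, and no bond forms between atoms that are unbonded in the reactant. The step drawn here, read from left to right, is a loss of carbon monoxide from a pyrrole-2,3-dione to an imidoylketene. The reactant is a five-membered ring of N6, C1, C5, C2 and C3. N6 carries a methyl group and is bonded to C1 and C3. C1 is a carbonyl carbon with O4 as its oxygen, and it stands between N6 and C5. C5 is a second carbonyl carbon, bonded directly to C1 and to C2. C2 bears one hydrogen and is joined to C3 by a double bond, and C3 carries the ortho-chlorophenyl group. Breaking N6-C1 and C1-C5 releases C1 with O4 as carbon monoxide, a separate molecule. C1-O4, a double bond in the reactant, is drawn there as a triple bond, with a formal negative charge on C1 and a formal positive charge on O4. The other product is an open chain running through N6, C3, C2 and C5. In this chain N6-C3 rises to a double bond, which makes C3 an imine carbon. C2-C3 drops to a single bond, and C5-C2 rises to a double bond. C5 is now the central carbon of the ketene unit, with double bonds to C2 and to its oxygen. Each barrier stands above the reactant at its lowest located minimum; no structure was relaxed in a solvent model: each such model acts on the gas-phase geometries as they are; all barriers rest on electronic energies from B3LYP-D3(BJ)/def2-SVP. For this step a barrier of 44.8 kcal/mol in the gas phase stands beside one of 47.4 kcal/mol in a conductor-like polarizable continuum model of toluene; the shift with the change of medium is +2.6 kcal/mol. In the class as counted, 245 steps, this change of medium moves the barrier by +2.8 kcal/mol in the median; +2.1 kcal/mol to +3.2 kcal/mol covers eight of ten steps; this step belongs to those counted and lies within that span. For a further step that belongs to this class, to get the barrier in the conductor-like model of toluene, add 2.8 kcal/mol to the one in the gas phase; the margin that goes with the estimate is 0.7 kcal/mol, the span's greatest distance from the median; that margin is on the change of medium alone. For the step at hand, 44.8 kcal/mol plus 2.8 kcal/mol gives 47.6 kcal/mol, beside 47.4 kcal/mol computed in the conductor-like model of toluene, and that leaves 0.2 kcal/mol, inside the margin; the barrier in the gas phase, left as it is, lies 2.6 kcal/mol from the value computed in the conductor-like model of toluene.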